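What could the forecaster see, and what was hidden? In view were the two drawn structures, the reactant `C=[C:6]=[C:8](O)[CH:5](C)[CH:2]=O` and the product `C=[C:6]([CH:2]=O)/[C:8](O)=[CH:5]/C`, the list of bonds that change, and the level and medium asked about. Hidden was every number of the calculation.

What do the drawings alone say? C2 is the carbon of the formyl group. In the reactant it is bonded to C5, which also bears a methyl group. In the product it is bonded to C6. C8 bears the hydroxy group and is bonded to both C5 and C6. The bond C2-C5 breaks and the bond C6-C2 forms. Beside them, C8-C5 rises to a double bond and C8-C6 drops to a single bond. The four atoms C2, C5, C8 and C6 make up the ring of the transition state.

How high should the barrier be? The forecaster reasoned that the hydroxy group would push electron density toward C6 and make that carbon the one to attack C2. It thought that the bond from C5 to C2 would be loosened, since C5 was expected to join the new double bond to C8. The forecaster held that C2 would still have to keep a partial bond to both carbons at once. It thought that such a bridged shift of an acyl carbon should be costly, and that the help of the enol would take away only part of that cost.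

How long should the two partial bonds be? The forecaster expected a product of much greater stability than the reactant. It reasoned that this should shift the saddle point toward the reactant side, so that the forming bond would be somewhat longer than the breaking one. The forecaster judged that both partial bonds would be of comparable length, and it concluded that the transition state would be central.

What has to be known about the geometry? The calculation gives C6-C2 at 1.85 Å and C2-C5 at 1.84 Å at the transition state. A word on terms is needed next: by bond order is meant the Wiberg bond order in the IAO basis, by charge the IAO charge, at B3LYP-D3(BJ)/def2-SVP on the data set's geometries. The calculation then gives C6-C2 with a bond order of 0.53 at the transition state and C2-C5 with a bond order of 0.57. On how far each has come: C6-C2 has made 50% of its change in bond order, and C2-C5 has made 41% of its change in bond order.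

Which energies are meant? The convention is this: unless something else is named, an energy here is an electronic energy at B3LYP-D3/TZVP in the gas phase, and a barrier is counted from the reactant as the data set optimised it on its own. The energies are the RGD1 data set's own, at B3LYP-D3/TZVP; the set assigned the saddle point to this reaction with a trained classifier and reports no path followed from it at a DFT level; bond orders and charges are ours, at B3LYP-D3(BJ)/def2-SVP on the data set's geometries. The calculation gives a barrier of 47.6 kcal/mol in electronic energy at B3LYP-D3/TZVP in the gas phase (above the reactant as the data set optimised it on its own). For the two sides it gives a reaction energy of -19.4 kcal/mol in electronic energy at B3LYP-D3/TZVP in the gas phase (between the molecules of the two sides, each as the data set optimised it on its own). For the way back it gives a reverse barrier of 67.0 kcal/mol in electronic energy at B3LYP-D3/TZVP in the gas phase (above the product as the data set optimised it on its own).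

What became of each guess? On the height of the climb: the blind forecast of 40.0 kcal/mol for the barrier in electronic energy at B3LYP-D3/TZVP in the gas phase (above the reactant as the data set optimised it on its own) came out 7.6 kcal/mol too low. On the forming bond: the blind forecast of 2.20 Å for C6-C2 at the transition state came out 0.35 Å too long. On the breaking bond: the forecast of 2.05 Å for C2-C5 came out 0.21 Å too long. On the character of the saddle point: the blind forecast that the transition state would be central holds: this is a central transition state.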